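Two bonds have to form in `C/[CH:8]=[N+:1](/C)[O-:7].FC(F)[C:9]1=[CH:3]CCC1>>C[C@H:8]1[N:1](C)[O:7][C@@H:3]2CCC[C@:9]12C(F)F`: C8-C9 and O7-C3. Nothing in the drawing is cut outright, but two double bonds go: C8-N1 drops to a single bond, and C9-C3 drops to a single bond. Reading the left side, C8 carries a methyl group and a hydrogen, N1 carries a methyl group and the formal plus charge, and O7 carries the formal minus charge. On the other partner, C9 and C3 are the two doubly bonded carbons of a five-membered carbocycle, C9 bears the difluoromethyl group and C3 bears a hydrogen. The product has lost both formal charges and has a new five-membered ring made of C8, N1, O7, C3 and C9.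

As drawn, from left to right, this step is a 1,3-dipolar cycloaddition of a nitrone to an alkene. The ring that holds the reacting double bond sits under the dipole's middle atom, and the group on that ring's reacting carbon points away from that atom.

The saddle point and the minima on both sides were optimised at B3LYP-D3(BJ)/def2-SVP, and each further level is a single point on those structures. Two things are open for me here. How high is the barrier at each level, and what does the reaction energy come to at each?

Convention for these notes: unless something else is named, an energy here is an electronic energy at B3LYP-D3(BJ)/def2-SVP in the gas phase and a barrier is counted from the separated molecules. Start from the level of the geometry, where the step has a barrier of 11.8 kcal/mol in electronic energy above the separated molecules at B3LYP-D3(BJ)/def2-SVP in the gas phase. For the two ends of the step, the calculation has a reaction energy that comes to -33.5 kcal/mol in electronic energy between the separate, relaxed molecules of the two sides at B3LYP-D3(BJ)/def2-SVP in the gas phase.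

The next single point keeps the basis set of the geometry and comes to a barrier of 22.9 kcal/mol in electronic energy above the separated molecules at B3LYP/def2-SVP//B3LYP-D3(BJ)/def2-SVP in the gas phase. Its two ends are separated by a reaction energy that comes to -23.9 kcal/mol in electronic energy between the separate, relaxed molecules of the two sides at B3LYP/def2-SVP//B3LYP-D3(BJ)/def2-SVP in the gas phase. Going from B3LYP-D3(BJ)/def2-SVP to B3LYP/def2-SVP//B3LYP-D3(BJ)/def2-SVP, in electronic energy in the gas phase, raises the barrier, counted from the separated molecules, by 11.1 kcal/mol.

What happens with a change of basis set alone? That single point has a barrier of 23.1 kcal/mol in electronic energy above the separated molecules at B3LYP/6-31G(d)//B3LYP-D3(BJ)/def2-SVP in the gas phase. Its two ends show a reaction energy that comes to -24.9 kcal/mol in electronic energy between the separate, relaxed molecules of the two sides at B3LYP/6-31G(d)//B3LYP-D3(BJ)/def2-SVP in the gas phase. Going from B3LYP-D3(BJ)/def2-SVP to B3LYP/6-31G(d)//B3LYP-D3(BJ)/def2-SVP, in electronic energy in the gas phase, raises the barrier, counted from the separated molecules, by 11.3 kcal/mol.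

Now a different functional, on that same basis set, which yields a barrier of 13.5 kcal/mol in electronic energy above the separated molecules at M06-2X/6-31G(d)//B3LYP-D3(BJ)/def2-SVP in the gas phase. Between its two ends lies a reaction energy that comes to -44.3 kcal/mol in electronic energy between the separate, relaxed molecules of the two sides at M06-2X/6-31G(d)//B3LYP-D3(BJ)/def2-SVP in the gas phase. Going from B3LYP-D3(BJ)/def2-SVP to M06-2X/6-31G(d)//B3LYP-D3(BJ)/def2-SVP, in electronic energy in the gas phase, raises the barrier, counted from the separated molecules, by 1.7 kcal/mol.

One single point remains, with that functional on a different basis set, and it comes to a barrier of 20.1 kcal/mol in electronic energy above the separated molecules at M06-2X/def2-TZVP//B3LYP-D3(BJ)/def2-SVP in the gas phase. Its two ends stand at a reaction energy that comes to -35.0 kcal/mol in electronic energy between the separate, relaxed molecules of the two sides at M06-2X/def2-TZVP//B3LYP-D3(BJ)/def2-SVP in the gas phase. Going from B3LYP-D3(BJ)/def2-SVP to M06-2X/def2-TZVP//B3LYP-D3(BJ)/def2-SVP, in electronic energy in the gas phase, raises the barrier, counted from the separated molecules, by 8.3 kcal/mol.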